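In the reactant `C[CH:9](C)[CH:4]1[CH:3]=[C:2]1O` the atoms that react lie in or next to a three-membered carbon ring. C4 is the only ring carbon drawn with four single bonds; it carries the hydrogen H4 and the isopropyl group, whose central carbon is C9. Its ring neighbours C3 and C2 are joined by the drawn double bond, and C2 bears the hydroxyl group. C9 itself holds two methyl groups.

The products are `O[C:2]1=[C:4]=[CH:3]1` and `C[CH2:9]C`. To reach them, C4 must give up both of its substituents outside the ring. C9-C4 breaks, H4-C4 breaks, and C9-H4 forms, so that the hydrogen ends on the departing carbon and propane leaves. What stays is the ring with its hydroxyl group, now drawn with two double bonds meeting at C4, while C2-C3 drops to a single bond. At the saddle point, three of the five named atoms form a ring, and a bond that changes lies outside it.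

The saddle point and the minima on both sides of it were optimised at B3LYP-D3(BJ)/def2-SVP in the gas phase; every other level enters as a single point on those structures. What remains open can be put as questions. How high is the barrier for this extrusion? By how much does the number differ when another level is applied to the same set of structures? As for conventions, energies are given in electronic energy at B3LYP-D3(BJ)/def2-SVP in the gas phase, unless something else is named, and a barrier is counted from the minimum at the reactant end of the path.

The shifts are taken before the barriers, beginning with the level nearest in name to that of the geometries. In the calculation, going from B3LYP-D3(BJ)/def2-SVP to B3LYP/def2-SVP//B3LYP-D3(BJ)/def2-SVP, in electronic energy in the gas phase, moves the barrier, counted from the minimum at the reactant end of the path, by 0.8 kcal/mol, which counts as about the same. For the next level in the series, going from B3LYP-D3(BJ)/def2-SVP to M06-2X/def2-TZVP//B3LYP-D3(BJ)/def2-SVP, in electronic energy in the gas phase, raises the barrier, counted from the minimum at the reactant end of the path, by 5.9 kcal/mol. For the remaining level, going from B3LYP-D3(BJ)/def2-SVP to ωB97M-V/def2-TZVP//B3LYP-D3(BJ)/def2-SVP, in electronic energy in the gas phase, raises the barrier, counted from the minimum at the reactant end of the path, by 6.9 kcal/mol.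

These statements concern this one saddle point and these levels only. The barriers themselves come in the same order: keeping the structures of the saddle point and of the minima on both sides as B3LYP-D3(BJ)/def2-SVP gave them, the barrier in electronic energy above the minimum at the reactant end of the path in the gas phase is 75.2 kcal/mol at B3LYP-D3(BJ)/def2-SVP, 76.0 kcal/mol at B3LYP/def2-SVP, 81.1 kcal/mol at M06-2X/def2-TZVP and 82.1 kcal/mol at ωB97M-V/def2-TZVP.

The reaction energies belong to a separate question: how does the product pair stand against the reactant? The geometry's own level yields a 37.1 kcal/mol reaction energy in electronic energy between the minima at the two ends of the path at B3LYP-D3(BJ)/def2-SVP in the gas phase. The single points then give a 35.1 kcal/mol reaction energy in electronic energy between the minima at the two ends of the path at B3LYP/def2-SVP//B3LYP-D3(BJ)/def2-SVP in the gas phase. Next in the series stands a 35.7 kcal/mol reaction energy in electronic energy between the minima at the two ends of the path at M06-2X/def2-TZVP//B3LYP-D3(BJ)/def2-SVP in the gas phase. The series closes with a 34.0 kcal/mol reaction energy in electronic energy between the minima at the two ends of the path at ωB97M-V/def2-TZVP//B3LYP-D3(BJ)/def2-SVP in the gas phase.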